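Two new bonds have to be made in `Fc1cccc([N:2]=[N+:1]=[N-:4])c1.C/[CH:5]=[CH:3]/C=O>>C[C@H:5]1[N:2](c2cccc(F)c2)[N:1]=[N:4][C@@H:3]1C=O`: N2-C5 forms and N4-C3 forms. No bond breaks outright; N2-N1 drops to a single bond, and C5-C3 drops to a single bond. The N4-N1 link is drawn double on both sides of the arrow.

Take the azide first. It is a chain of three nitrogens hung on a fluorinated aryl ring: N2 carries the ring, N1 is the middle atom with a formal plus charge, and N4 at the free end has a formal minus charge. Its partner is an aldehyde with one carbon-carbon double bond, C5-C3: C5 carries a methyl group and C3 carries the aldehyde group.

Which end of that double bond goes to which nitrogen? The product as drawn answers it: the aryl-bearing N2 is joined to the methyl-bearing C5, and the free end N4 is joined to C3, next to the aldehyde group. Read round the product, the atoms run N2, N1, N4, C3, C5 and back to N2, a ring of five atoms made of three nitrogens in a row and two carbons. The formal charges of the azide are gone in the product, where N2 is a plain three-bonded nitrogen, and C3 and C5 are ring carbons with one hydrogen each, both drawn as stereocentres.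

Both new bonds form in the same step. At the transition state the aldehyde's carbonyl group is s-cis to the C5-C3 double bond, with the reacting atoms in a ring of five atoms. How high is the pass to that transition state?

Energies are electronic, at B3LYP-D3(BJ)/def2-SVP; the barrier is counted from the complex of the two partners; each number in a solvent rests on single points at the gas-phase geometries and is set against the gas phase; 0.5 kcal/mol or less counts as about the same. For this ring closure the calculation gives a barrier of 17.6 kcal/mol in the gas phase. Acetonitrile raises the barrier by 0.1 kcal/mol in the conductor-like model and lowers it by 0.5 kcal/mol in SMD: both count as about the same as in the gas phase. The fluorine stays on the aryl ring, and the aryl ring stays on N2. Toluene raises the barrier by 0.1 kcal/mol in the conductor-like model and lowers it by 0.7 kcal/mol in SMD: the first counts as about the same as in the gas phase. The aldehyde group stays on C3 and the methyl group on C5. Acetonitrile and toluene leave the barrier about where the other does, 0.0 kcal/mol apart, both in the conductor-like model. Charges are IAO charges. The labelled atoms are N2, N1 and N4 of the azide chain and C5 and C3 of the double bond: at them N2-C5 forms, N4-C3 forms, N2-N1 drops to a single bond and C5-C3 drops to a single bond, and N4-N1 is the link drawn double on both sides. The labelled atoms bear 0.27 e less charge, whatever its sign, at the transition state than at the reactant end of the path. Of every 100 steps computed alike whose labelled atoms bear over 0.10 e less charge, signs aside, at the transition state, acetonitrile in the conductor-like model lowers the barrier in 31, leaves it about the same in 36 and raises it in 33: this step is one of the 36 with about the same barrier; in SMD acetonitrile leaves this step's barrier about the same.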